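Exam question: which bonds change in the step `COC(OC)[C:4]1=[CH:7][CH2:9]C[CH2:3]1>>COC(OC)[C:4]1=[CH:3]C[CH:9]=[CH:7]1.[H][H]`, and how high is its barrier?

The reactant `COC(OC)[C:4]1=[CH:7][CH2:9]C[CH2:3]1` is a five-membered carbon ring with one double bond. That double bond joins C4 and C7, and C4 carries the dimethoxymethyl group, a carbon that holds two methoxy groups. C3 is the ring methylene bonded to C4, so the substituent stands directly next to it. C9 is the ring methylene bonded to C7, and its only substituents are its two hydrogens. The fifth ring atom is an unlabelled methylene bonded to both C3 and C9, and it keeps both of its hydrogens in the product.

Counting hydrogens gives the answer to the first part. C3 and C9 each hold two in the reactant and one in the product, C7 holds one on both sides, and C4 holds none. H3 leaves C3 and H9 leaves C9, so the C3-H3 bond and the H9-C9 bond break, and the H9-H3 bond forms, giving dihydrogen, `[H][H]`. Two bonds break and one forms. The two carbons that lose hydrogen are both bonded to the unlabelled methylene, so the hydrogens leave from the two ends of a three-carbon stretch of the ring. In the ring, C9-C7 rises to a double bond, C4-C3 rises to a double bond, and C7-C4 drops to a single bond. The product `COC(OC)[C:4]1=[CH:3]C[CH:9]=[CH:7]1` is thus a five-membered ring with two double bonds, joined through C4 and C7. The dimethoxymethyl group stays on C4, and neither methoxy group takes part in any of the bond changes. All six changes belong to the same step.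

No structure was relaxed in a solvent: each number there rests on single points at the gas-phase geometries and is set against the gas phase; energies are electronic, at B3LYP-D3(BJ)/def2-SVP, the barrier counted from the minimum at the reactant end of the path; 0.5 kcal/mol or less counts as about the same.

For this loss of dihydrogen from the ring, the calculation gives a barrier of 60.9 kcal/mol in the gas phase.

In the conductor-like model acetonitrile lowers the barrier by 0.3 kcal/mol and toluene lowers it by 0.1 kcal/mol: both count as about the same as in the gas phase.

In SMD acetonitrile lowers the barrier by 0.1 kcal/mol and toluene raises it by 0.2 kcal/mol: both count as about the same as in the gas phase.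

Which of the two continuum models is used, the conductor-like one or SMD, moves the barrier by no more than 0.5 kcal/mol for either solvent.

By charge is meant the IAO charge.

The named atoms are the ring carbons C3, C4, C7 and C9 and the hydrogens H9 and H3, and at them the C3-H3 and H9-C9 bonds break, the H9-H3 bond forms, C9-C7 and C4-C3 rise to double bonds, and C7-C4 drops to a single bond.

At the transition state the named atoms bear 0.38 e less charge, signs aside, than at the reactant end of the path.

Take 100 steps computed alike whose named atoms bear over 0.10 e less charge, signs aside, at the transition state: acetonitrile in the conductor-like model lowers the barrier in 31 of them, leaves it about the same in 36 and raises it in 33; this step is among the 36 with about the same barrier; in SMD acetonitrile leaves this step's barrier about the same.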